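Begin at the reactant end of the path, where every bond is still as drawn, and accept nothing yet. The step as drawn is `C[N+:1](=[CH2:5])[N-:4]C(=O)C(F)(F)F.CC/[CH:2]=[CH:8]/C>>CC[C@H:2]1[CH2:5][N:1](C)[N:4](C(=O)C(F)(F)F)[C@@H:8]1C`.

The step drawn here, read from left to right, is a 1,3-dipolar cycloaddition of an azomethine imine to an alkene.

Check the left side atom by atom. N1 carries a methyl group, a double bond to the methylene carbon C5 and a single bond to N4. N1 bears the formal positive charge and N4 the formal negative charge. N4 also carries a carbonyl group, and the carbonyl carbon holds a trifluoromethyl group. In the other molecule, C2 and C8 share the double bond. C2 bears an ethyl group, C8 bears a methyl group, and the two groups stand trans as drawn.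

Now the right side. The product is a five-membered ring with two nitrogen atoms side by side. Walk around it: C2, C5, N1, N4, C8 and back to C2. The methyl group stays on N1, the carbonyl group stays on N4, C2 keeps its ethyl group and C8 keeps its methyl group. Both formal charges are gone.

Which bonds change, then? Two bonds form, C5-C2 and N4-C8. C5-N1 drops to a single bond, and C2-C8 drops to a single bond. The transition state followed in the calculation is the exo one, with the methyl group on C8 as the reference group.

A sceptic wants the terms of every number fixed in advance. The setting, unless another is named: electronic energy, B3LYP-D3(BJ)/def2-SVP, the gas phase, with a barrier measured from the complex of the two partners. By bond order is meant the Wiberg bond order in the IAO basis.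

How far apart are C5 and C2, and N4 and C8, at the opening point? Once 1% of the stretch of the path in which the bonds change lies behind, the electronic energy at B3LYP-D3(BJ)/def2-SVP in the gas phase has come to 3.1 kcal/mol above the complex of the two partners; C5-C2 measures 2.68 Å (bond order 0.08), N4-C8 measures 2.67 Å (0.06).

Where does the transition state lie? The transition state comes at 38% of the stretch of the path in which the bonds change. And how far have the bond changes come there? Judged by how far the bond changes have come at the transition state, 32% on average (under 40% early, over 60% late), the transition state is early; the per cent of the stretch says where it lies on the way, which is another measure.

How high is that saddle point? The calculation finds a barrier of 8.5 kcal/mol at B3LYP-D3(BJ)/def2-SVP in the gas phase, in electronic energy, above the complex of the two partners. Beside it stands a barrier of 12.8 kcal/mol at ωB97M-V/def2-TZVP//B3LYP-D3(BJ)/def2-SVP in the gas phase, in electronic energy, above the complex of the two partners.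

Which of C5-C2 and N4-C8 has come further at that saddle point? At the transition state, C5-C2 is further along than N4-C8.

Do the two new bonds change together or one after the other? Along the path C5-C2 changes before N4-C8. At what place on the path does each of them reach the middle of its change? C5-C2 has made half of its change by 43% of the stretch of the path in which the bonds change, and N4-C8 has made half of its change by 61% of that stretch.

The path runs in one stage.

What do C5-C2 and N4-C8 measure at the final point worth checking? Once 97% of the stretch of the path in which the bonds change lies behind, the electronic energy at B3LYP-D3(BJ)/def2-SVP in the gas phase has come to 22.6 kcal/mol below the complex of the two partners; C5-C2 measures 1.55 Å (bond order 0.96), N4-C8 measures 1.67 Å (0.84). The point at 97% of that stretch is not the path's end: its energy stands 13.3 kcal/mol above the minimum at the product end of the path. For the step as a whole, the calculation gives a -35.9 kcal/mol reaction energy at B3LYP-D3(BJ)/def2-SVP in the gas phase, in electronic energy, between the minima at the two ends of the path.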